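The bonds change in a ring of six atoms, and the reaction as drawn carries their labels: `CO[c:3]1[cH:2][cH:7]o[cH:8]1.c1coc(C[CH:4]=[O:1])n1>>CO[C:3]1=[CH:2][C@@H:7]2O[C@H:8]1[C@H:4](Cc1ncco1)[O:1]2`. Four of the six, C8, C3, C2 and C7, belong to the five-membered ring of `CO[c:3]1[cH:2][cH:7]o[cH:8]1`, which has its methoxy group on C3. The other two, C4 and O1, are the carbon and the oxygen of the aldehyde group of `[O:1]=[CH:4]Cc1ncco1`. Two new bonds form, C8-C4 and C7-O1. C4-O1 drops to a single bond, as do C8-C3 and C2-C7, and C3-C2 rises to a double bond. The oxygen of the five-membered ring ends up as a bridge in `COC1=C[C@H]2O[C@@H](Cc3ncco3)[C@@H]1O2`. The step drawn here, read from left to right, is a hetero-Diels-Alder reaction of a diene with a heterodienophile.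

When I read a barrier for a step like this, I ask three things. How high is it? Where does the count start? How much does the figure move when the method or the surroundings change?

Before any figure, the convention has to be clear: unless something else is named, barriers are counted from the separated molecules and given in electronic energy, in the gas phase, at ωB97M-V/def2-TZVP//B3LYP-D3(BJ)/def2-SVP. The path computed for this step runs through the endo saddle point, though the exo one is lower in energy. For this step the calculation gives a 17.2 kcal/mol barrier above the separated molecules, in electronic energy at ωB97M-V/def2-TZVP//B3LYP-D3(BJ)/def2-SVP in the gas phase.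

The two molecules also form a complex at the reactant end of the path, and that minimum is a starting point of its own. The saddle point stays the same one, and only the place where the count begins has moved. From the complex, the climb comes out as a 23.7 kcal/mol barrier above the complex of the two partners, in electronic energy at ωB97M-V/def2-TZVP//B3LYP-D3(BJ)/def2-SVP in the gas phase.

The same two starting points can be compared with the method that produced the geometries: counted from the complex of the two partners the barrier in electronic energy at B3LYP-D3(BJ)/def2-SVP in the gas phase is 9.2 kcal/mol higher than counted from the separated molecules. The depth of the complex is no sharp number here: in a double-zeta basis close partners borrow each other's basis functions, and that lowers both the complex and the transition state by a few kcal/mol against the separated molecules.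

Now for the method. The structures stay as they are, and only the energy calculation changes. With the saddle point and the minima on both sides kept as optimised at B3LYP-D3(BJ)/def2-SVP, the barrier in electronic energy above the separated molecules in the gas phase comes to 14.0 kcal/mol at B3LYP-D3(BJ)/def2-SVP, 12.6 kcal/mol at B3LYP-D3(BJ)/6-31G(d), 17.2 kcal/mol at M06-2X/6-311+G(d,p), 13.7 kcal/mol at PBE0-D3(BJ)/def2-TZVP and 17.2 kcal/mol at ωB97M-V/def2-TZVP.

Taking the methods in turn, in electronic energy in the gas phase, the change from B3LYP-D3(BJ)/def2-SVP to B3LYP-D3(BJ)/6-31G(d)//B3LYP-D3(BJ)/def2-SVP lowers the barrier, counted from the separated molecules, by 1.4 kcal/mol. Next, in electronic energy in the gas phase, the change from B3LYP-D3(BJ)/def2-SVP to M06-2X/6-311+G(d,p)//B3LYP-D3(BJ)/def2-SVP raises the barrier, counted from the separated molecules, by 3.2 kcal/mol. For the third method, in electronic energy in the gas phase, the change from B3LYP-D3(BJ)/def2-SVP to PBE0-D3(BJ)/def2-TZVP//B3LYP-D3(BJ)/def2-SVP moves the barrier, counted from the separated molecules, by 0.3 kcal/mol: the two values count as about the same.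

The last thing to vary is what surrounds the molecules: two solvents, each treated with two continuum models. For the one solvent, the barrier, counted from the separated molecules, rises by 3.0 kcal/mol on the way from the gas phase into a conductor-like polarizable continuum model of acetonitrile, at B3LYP-D3(BJ)/def2-SVP, in electronic energy, and the barrier, counted from the separated molecules, rises by 2.8 kcal/mol on the way from the gas phase into the SMD (solvation model based on density) continuum model of acetonitrile, at B3LYP-D3(BJ)/def2-SVP, in electronic energy. For the other solvent, the barrier, counted from the separated molecules, rises by 1.6 kcal/mol on the way from the gas phase into a conductor-like polarizable continuum model of toluene, at B3LYP-D3(BJ)/def2-SVP, in electronic energy, and the barrier, counted from the separated molecules, rises by 1.1 kcal/mol on the way from the gas phase into the SMD (solvation model based on density) continuum model of toluene, at B3LYP-D3(BJ)/def2-SVP, in electronic energy.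

That leaves the question of where the step leads. The path shows a reaction energy that comes to 7.6 kcal/mol between the minima at the two ends of the path, in electronic energy at B3LYP-D3(BJ)/def2-SVP in the gas phase. The step has a reaction energy that comes to 1.3 kcal/mol between the minima at the two ends of the path, in electronic energy at ωB97M-V/def2-TZVP//B3LYP-D3(BJ)/def2-SVP in the gas phase.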